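`[H]/N=[C:4](/C/[C:7](O)=[N:8]/C)[O:1]N`

A methylene group stands next to both C4 and C7 in the reaction `[H]/N=[C:4](/C/[C:7](O)=[N:8]/C)[O:1]N>>[H]/N=[C:4]1/C[C:7](O)([O:1]N)[N:8]1C`. Sorted by what happens to the bonds, this step stands with steps that start from one molecule, from a public data set, recomputed alike, in which likewise a carbon-nitrogen bond forms, a carbon-oxygen bond forms, a carbon-oxygen bond breaks and a carbon-nitrogen double bond becomes a single bond. In the steps of one class the same bonds change and the same ones share an atom; the members have at most 9 non-hydrogen atoms.

What does each reacting atom carry in the reactant? C4 bears a double bond to a nitrogen with one hydrogen, and a single bond to O1. O1 in turn carries an amino group. C7 bears a hydroxyl group and a double bond to N8, and N8 carries a methyl group. The molecule is an open chain with no ring in it.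

Which bonds change? C4-O1 breaks and C7-O1 forms, which hands O1 with its amino group from C4 to C7. C4-N8 is a new bond. C7-N8 drops to a single bond. At the saddle point the reacting atoms C4, O1, C7 and N8 form a ring of four atoms.

What is new in the product? The chain has closed through C4-N8 to a four-membered ring of C4, the methylene carbon, C7 and N8. C7 now bears the hydroxyl group, O1 and N8. N8 is bonded to C4, C7 and its methyl group. C4 bears N8 in place of O1.

Barriers from the minimum at the reactant end of the path, in electronic energy, in the gas phase, on geometries optimised at B3LYP-D3(BJ)/def2-SVP. This step's barrier reads 72.4 kcal/mol at B3LYP-D3(BJ)/def2-SVP and 73.4 kcal/mol at ωB97M-V/def2-TZVP, a move by +1.0 kcal/mol. The 74 steps of its class computed alike show +0.9 kcal/mol in the median for that change, eight of ten between -3.3 kcal/mol and +3.1 kcal/mol: this step lies inside that span. The class's median move, +0.9 kcal/mol, is smaller than the allowance, so it is the allowance that counts; the barrier at ωB97M-V/def2-TZVP of a next step computed alike is estimated by its barrier at B3LYP-D3(BJ)/def2-SVP with the class's median added, give or take 4.2 kcal/mol: eight of ten or more of the counted steps lay inside. This step's own barriers, 72.4 kcal/mol at B3LYP-D3(BJ)/def2-SVP and 73.4 kcal/mol at ωB97M-V/def2-TZVP, differ by 1.0 kcal/mol; the class's median added gives a sum of 73.3 kcal/mol, 0.1 kcal/mol away: within the allowance. This step is one of the 74 steps counted.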